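`F[c:4]1cnc[c:5]([N:3]=[N+:1]=[N-:6])[n:8]1`

Two groups flank the ring nitrogen N8 in `[N-:6]=[N+:1]=[N:3][c:5]1cnc[c:4](F)[n:8]1`: C5 on one side carries the azide chain N3, N1, N6, and C4 on the other carries fluorine. The six-membered ring also holds a second nitrogen, separated from C4 and from C5 by one carbon each. The whole step reads `F[c:4]1cnc[c:5]([N:3]=[N+:1]=[N-:6])[n:8]1>>F[c:4]1cnc[c:5]2[n:3][n:1][n:6][n:8]21`. The step drawn here, read from left to right, is an azide-tetrazole ring closure. One bond forms, N8-N6, and no bond is drawn as breaking. The product has a five-membered ring fused to the six-membered one.

Bending the azide out of its straight chain should cost energy, and the forecaster judged that cost the main part of the barrier. The nucleophile would be N8, through its lone pair in the plane of the ring. Fluorine on C4 should pull electron density from N8 inductively and so raise the barrier somewhat. The second ring nitrogen was thought to lower the electron density at N8 as well. The forecaster reasoned that the fused bicyclic product and the alignment within one molecule would favour closure. The forecaster inferred a value for the barrier from this balance. The forecaster pictured the forming bond as still long at the saddle point since the azide should have bent only partly and the lone pair of N8 should only have begun to overlap.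

How far has N8-N6 come at the saddle point, and how high does that point lie? The optimised transition state has N8-N6 measuring 1.85 Å at the transition state, and the path ends with N8-N6 measuring 1.35 Å at the product end of the path. The blind forecast of 2.00 Å for N8-N6 at the transition state was 0.15 Å too long, which counts as a hit. For the electronic picture, charges are IAO charges and bond orders are Wiberg bond orders in the IAO basis, at B3LYP-D3(BJ)/def2-SVP. The same structure carries N8-N6 with a bond order of 0.54 at the transition state, and N8-N6 stands at 45% of its change in bond order. The adjoining bonds appear as C5-N3 with a bond order of 1.25, N1-N6 with a bond order of 2.03 and C4-N8 with a bond order of 1.31. The saddle point is central, and along the path the bonds change in one stage.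

There remains the energy. Unless something else is named, an energy here is an electronic energy with zero-point energy at ωB97M-V/def2-TZVP on geometries from B3LYP-D3(BJ)/def2-SVP in the gas phase and a barrier is counted from the reactant at its lowest located minimum. For this step the calculation gives a barrier of 24.2 kcal/mol in electronic energy with zero-point energy above the reactant at its lowest located minimum at ωB97M-V/def2-TZVP//B3LYP-D3(BJ)/def2-SVP in the gas phase. The blind forecast of 24.0 kcal/mol for the barrier in electronic energy with zero-point energy above the reactant at its lowest located minimum at ωB97M-V/def2-TZVP//B3LYP-D3(BJ)/def2-SVP in the gas phase was 0.2 kcal/mol too low, which counts as a hit. The step closes with a reaction energy that comes to 8.0 kcal/mol in electronic energy with zero-point energy between the reactant and the product, each at its lowest located minimum at ωB97M-V/def2-TZVP//B3LYP-D3(BJ)/def2-SVP in the gas phase.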